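`COC(=O)[N:6]=[N+:9]=[N-:1].COC(=O)OC[C:5]#[CH:3]>>COC(=O)OC[c:5]1[n:1][n:9][n:6](C(=O)OC)[cH:3]1`

`COC(=O)[N:6]=[N+:9]=[N-:1].COCC[C:5]#[CH:3]>>COCC[c:5]1[n:1][n:9][n:6](C(=O)OC)[cH:3]1`

As drawn, from left to right, either reaction is a 1,3-dipolar cycloaddition of an azide to an alkyne.

The azide is the same in the methoxycarbonyloxy member and the methoxymethyl member: a chain of three nitrogens, N6, N9 and N1, with a methoxycarbonyl group on N6 and nothing further on the end nitrogen N1. Each alkyne has the same working end as well: a terminal carbon C3 that carries its hydrogen, triple-bonded to C5, and C5 carries a methylene carbon. Reading across the arrow, two new bonds appear in both reactions, N6-C3 and N1-C5, and no bond breaks. The azide's N9-N1 link and the alkyne's C3-C5 link stay in place and end up as ring bonds. The one change lies beyond that methylene. In the methoxycarbonyloxy member it carries an oxygen, which leads on to a carbonyl carbon with a methoxy group. In the methoxymethyl member it carries a second methylene with a methoxy group on it. Either way the changed group stands on the methylene next to C5, one atom off the reacting carbon, and it takes part in neither new bond. Each product is a five-membered ring of three nitrogens and two carbons. In it the methoxycarbonyl group stays on N6, C3 keeps its hydrogen, and C5 holds the side chain with the changed group intact.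

Two barriers that lie 1.0 kcal/mol or less apart count as too close to call; one set of geometries, from B3LYP-D3(BJ)/def2-SVP, serves both levels; the barriers are given in electronic energy, in the gas phase; either member's barrier starts from the separated molecules.

At B3LYP-D3(BJ)/def2-SVP the barrier is 12.4 kcal/mol for the methoxycarbonyloxy member and 16.6 kcal/mol for the methoxymethyl member: the two lie 4.2 kcal/mol apart, and the methoxycarbonyloxy member has the lower barrier.

The methoxycarbonyloxy member's barrier stands at 16.4 kcal/mol and the methoxymethyl member's at 20.5 kcal/mol at B3LYP-D3(BJ)/def2-TZVP, a gap of 4.1 kcal/mol with the methoxycarbonyloxy member as the lower.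

Set against B3LYP-D3(BJ)/def2-SVP, B3LYP-D3(BJ)/def2-TZVP moves the methoxycarbonyloxy member's barrier by +4.0 kcal/mol and the methoxymethyl member's by +3.9 kcal/mol; taken as the methoxymethyl member's barrier less the methoxycarbonyloxy member's, the gap is +4.2 kcal/mol at B3LYP-D3(BJ)/def2-SVP and +4.1 kcal/mol at B3LYP-D3(BJ)/def2-TZVP, a move of 0.1 kcal/mol.

Over 697 counted pairs, made of 504 reactions of this class, by size, the median move is 3.9 kcal/mol for a barrier and 0.3 kcal/mol for a gap, and eight gaps of ten move by 0.7 kcal/mol or less; taken over the 370 pairs whose gap is called at B3LYP-D3(BJ)/def2-SVP: the same order at B3LYP-D3(BJ)/def2-TZVP in 296, the other order in 1, too close to call in 73; this pair is one of those counted.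

Should a further pair of this class come up, the gap at B3LYP-D3(BJ)/def2-SVP carries over to B3LYP-D3(BJ)/def2-TZVP as it is, within 0.7 kcal/mol in eight cases of ten; a single barrier is another matter: its median move, 3.9 kcal/mol, is at least twice the gap's, 0.3 kcal/mol; these numbers are on the change of level alone, not on how true either level is.

This pair's own move of the gap, 0.1 kcal/mol, lies within the 0.7 kcal/mol that covers eight cases of ten; and the order stands: the lower barrier is the methoxycarbonyloxy member's at B3LYP-D3(BJ)/def2-SVP and at B3LYP-D3(BJ)/def2-TZVP.

How often such an estimate holds was counted on some computed cases of the class; for further cases it may hold less often.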